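Before any calculation, what does a reader of this step have? The structures, the bonds that change, the level and the medium; of energies, distances and bond orders, nothing. The step as drawn is `O=[N+]([O-])c1cccc([N:8]=[N+:4]=[N-:1])c1.C[Se][CH:9]=[CH2:2]>>C[Se][C@@H:9]1[N:8](c2cccc([N+](=O)[O-])c2)[N:4]=[N:1][CH2:2]1`. The step drawn here, read from left to right, is a 1,3-dipolar cycloaddition of an azide to an alkene. Partner A is `[N-:1]=[N+:4]=[N:8]c1cccc([N+](=O)[O-])c1`, which bears N1, N4 and N8, and partner B is `[CH2:2]=[CH:9][Se]C`, which bears C2 and C9. On partner A, N8 carries a benzene ring with a nitro group meta to it. On partner B, C9 carries the methylseleno group and C2 is the methylene end. N8-C9 and N1-C2 are the two bonds that form, so a ring of five atoms closes. In that ring C9-C2 drops to a single bond, and so does N8-N4.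

What can be reasoned from the drawing alone? The forecaster reasoned that the methylseleno group would raise the filled pi orbital of partner B. It expected the density of that orbital to gather on C2. The forecaster expected the nitro group to lower the empty orbital of partner A. It judged that pairing favorable for the step. The forecaster expected a real barrier all the same, because partner A would have to bend and partner B would have to lose its pi bond. It guessed a single figure for that barrier. The forecaster reasoned that C2 would reach toward N1 first. It expected the selenium lone pair to stabilize positive character developing on C9 and to let N8-C9 lag. N1-C2 should therefore be the shorter bond at the transition state and N8-C9 should be noticeably longer; the forecaster guessed a length for each. The forecaster reasoned that a strongly exothermic step should have no late transition state. It pictured both bonds still long and the ring only partly formed. The forecaster concluded that the transition state would be central and not early.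

What has to be known first is the height of the barrier. The level is ωB97M-V/def2-TZVP//B3LYP-D3(BJ)/def2-SVP in the gas phase, the energies are given in electronic energy and a barrier is counted from the separated molecules, unless something else is named. The calculation starts from an 11.9 kcal/mol barrier at B3LYP-D3(BJ)/def2-SVP in the gas phase, in electronic energy, above the separated molecules. What does that barrier consist of? The 23.8 kcal/mol of electronic energy to distort partner A, the 7.2 kcal/mol of electronic energy to distort partner B and the electronic interaction energy of -19.1 kcal/mol between them add up to the barrier of 11.9 kcal/mol in electronic energy above the separated molecules at B3LYP-D3(BJ)/def2-SVP in the gas phase. Between the partners, the electronic distortion energy of partner A at B3LYP-D3(BJ)/def2-SVP in the gas phase, 23.8 kcal/mol, is larger than that of partner B, 7.2 kcal/mol. That figure is a first answer only. Under the convention above, the calculation arrives at a 19.2 kcal/mol barrier at ωB97M-V/def2-TZVP//B3LYP-D3(BJ)/def2-SVP in the gas phase, in electronic energy, above the separated molecules. The blind forecast of 19.0 kcal/mol for the barrier in electronic energy above the separated molecules at ωB97M-V/def2-TZVP//B3LYP-D3(BJ)/def2-SVP in the gas phase turned out 0.2 kcal/mol too low, which counts as a hit. Across the whole step there is a -32.5 kcal/mol reaction energy at ωB97M-V/def2-TZVP//B3LYP-D3(BJ)/def2-SVP in the gas phase, in electronic energy, between the separate, relaxed molecules of the two sides.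

Next comes the geometry: how far apart do the reacting atoms stand at the saddle point? The optimised structure has an N8-C9 distance of 2.28 Å at the transition state. The forecast of 2.45 Å for N8-C9 turned out 0.17 Å too long. For the other forming bond it has an N1-C2 distance of 2.04 Å. The forecast of 2.15 Å for N1-C2 turned out 0.11 Å too long, which counts as a hit. For scale, the path closes with an N8-C9 distance of 1.45 Å at the product end of the path and an N1-C2 distance of 1.47 Å.

A distance needs a second measure beside it, and the one to ask for is bond order. By bond order is meant the Wiberg bond order in the IAO basis, by charge the IAO charge, at B3LYP-D3(BJ)/def2-SVP. The saddle point has N8-C9 with a bond order of 0.26 at the transition state and N1-C2 with a bond order of 0.43. The bonds of the partners stand there as N8-N4 with a bond order of 1.36, C9-C2 with a bond order of 1.51 and N1-N4 with a bond order of 2.07. How far has each forming bond come? N8-C9 has made 26% of its change in bond order, and N1-C2 has made 43% of its change in bond order. On average the two forming bonds stand at 34% of their change in bond order. The calculation also assigns the step a synchronicity of 0.76 at the transition state. The blind forecast that the transition state would be central does not hold: this is an early transition state.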